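`CC(C)/[CH:2]=[S+:5]/[O-:8].C[C:9](C)=[CH:7]C=O`

Start with what is drawn. Both reactions use the same partner, `CC(C)/[CH:2]=[S+:5]/[O-:8]`: C2 carries an isopropyl group and a hydrogen and is double-bonded to S5, which bears a formal plus charge, and O8 on sulfur bears a formal minus charge. The other partner is a trisubstituted alkene with two methyl groups on C9. C7 carries the group that varies: formyl in `C[C:9](C)=[CH:7]C=O`, difluoromethyl in `C[C:9](C)=[CH:7]C(F)F`. Two bonds form, C2-C9 and O8-C7, and a five-membered ring of C2, S5, O8, C7 and C9 closes. C2-S5 and C9-C7 each drop to a single bond. Note for later: the varied group sits directly on C7, an atom that gains a bond, and C9 is its neighbour.

The forecaster reasoned that the formyl group would pull density out of the double bond and make C9 strongly electrophilic. C2 should attack exactly there. The forecaster reasoned that the difluoromethyl group could withdraw only inductively and should polarise C9 far less. The forecaster concluded that the formyl member would have the lower barrier, and it guessed a definite size for the gap.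

What follows is electronic energy at ωB97M-V/def2-TZVP on geometries from B3LYP-D3(BJ)/def2-SVP in the gas phase wherever nothing else is named, with each barrier counted from the separated molecules. The blind forecast that the formyl member would have the lower barrier does not hold: the barrier in electronic energy above the separated molecules at ωB97M-V/def2-TZVP//B3LYP-D3(BJ)/def2-SVP in the gas phase for the formyl member, 22.5 kcal/mol, is higher than that for the difluoromethyl member, 21.3 kcal/mol. As to size, the blind forecast of 4.0 kcal/mol for the gap by which the formyl member would lie below the other, both barriers taken in electronic energy above the separated molecules at ωB97M-V/def2-TZVP//B3LYP-D3(BJ)/def2-SVP in the gas phase, came out 5.2 kcal/mol too large. With the group on C7 swapped from formyl to difluoromethyl, the barrier in electronic energy above the separated molecules at ωB97M-V/def2-TZVP//B3LYP-D3(BJ)/def2-SVP in the gas phase of the difluoromethyl member lies 1.2 kcal/mol below that of the formyl member.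

Now the transition states, bond by bond. Each member's is exo, with the reacting atoms in a ring of five atoms, and the formyl one is s-cis. The bond orders are of Wiberg's kind, in the IAO basis, at B3LYP-D3(BJ)/def2-SVP. The bond to ask about next is O8-C7, the one closing on the atom with the group. The share of its change in bond order that O8-C7 has made at the transition state of the formyl member, 34%, and that at the transition state of the difluoromethyl member, 35%, are about the same. Then C2-C9, at the other alkene carbon. The share of its change in bond order that C2-C9 has made at the transition state of the formyl member, 52%, is larger than that at the transition state of the difluoromethyl member, 40%. Inside the formyl member, at the transition state of the formyl member, C2-C9 is further along than O8-C7.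

How evenly do the two forming bonds grow? The synchronicity at the transition state of the formyl member, 0.79, is smaller than that at the transition state of the difluoromethyl member, 0.94. Averaging the pair, on average the two forming bonds stand at 43% of their change in bond order at the transition state of the formyl member, and on average the two forming bonds stand at 38% of their change in bond order at the transition state of the difluoromethyl member. And where does each saddle point sit on its path? In the calculation, the transition state of the formyl member is central, and the transition state of the difluoromethyl member is early.

Now the far end of the step, the ring as product. The reaction energy in electronic energy between the separate, relaxed molecules of the two sides at ωB97M-V/def2-TZVP//B3LYP-D3(BJ)/def2-SVP in the gas phase for the difluoromethyl member, -32.2 kcal/mol, is lower than that for the formyl member, -29.3 kcal/mol. For comparison, on the barriers once more, the barrier in electronic energy above the separated molecules at B3LYP-D3(BJ)/def2-SVP in the gas phase for the difluoromethyl member, 8.4 kcal/mol, is lower than that for the formyl member, 10.7 kcal/mol.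

Does the barrier go along with the share of its change that C2-C9 has made at the transition state?

In this pair the lower barrier in electronic energy above the separated molecules at ωB97M-V/def2-TZVP//B3LYP-D3(BJ)/def2-SVP in the gas phase goes with the smaller share of its change in bond order that C2-C9 has made at the transition state.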